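Start with what you can read off the drawing, here for the cyclopropyl member: `CC/[N:2]=[C:7](\C)[N:5](C1CC1)[C:1](C)=O>>CC[N:2](/[C:7](C)=[N:5]/C1CC1)[C:1](C)=O`. On the left, N5 carries three groups: an acetyl group, bound through its carbonyl carbon C1; a cyclopropyl ring; and C7, which bears a methyl group and is double-bonded to N2. N2 itself carries an ethyl group. What has to happen? Compare the two sides and you see it: C1-N2 forms, C1-N5 breaks, and the acetyl group has moved from one nitrogen to the other. Meanwhile N5-C7 rises to a double bond and C7-N2 drops to a single bond.

Now the second molecule: `CC/[N:2]=[C:7](\C)[N:5]([C:1](C)=O)c1ccoc1`. You have the same chain with one change: the ring on N5 is now a 3-furyl ring. Where does that change sit? Directly on N5, a reacting atom that loses its bond to C1. The new group touches neither C1 nor N2, and both of those atoms stand next to N5 or one atom beyond it.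

So what do you want to ask? How high is the barrier in each member? What do the two bonds at C1 look like at each transition state? And where does each step end?

One convention covers all the energies from here on: energies are given in electronic energy at ωB97M-V/def2-TZVP//B3LYP-D3(BJ)/def2-SVP in the gas phase, unless something else is named, and a barrier is counted from the reactant at its lowest located minimum. Take the barrier, then: from the cyclopropyl member to the 3-furyl member the barrier in electronic energy above the reactant at its lowest located minimum at ωB97M-V/def2-TZVP//B3LYP-D3(BJ)/def2-SVP in the gas phase goes down by 4.8 kcal/mol, from 32.7 kcal/mol to 27.9 kcal/mol.

Now go to the transition states, and fix the terms before you compare them: bond orders are Wiberg bond orders in the IAO basis, at B3LYP-D3(BJ)/def2-SVP. The change sits on N5, and the bond to ask about is C1-N5, with C1-N2 as its partner at the acetyl carbon. Set the two members side by side: the two members are about the same in the C1-N2 distance, the C1-N5 distance and the mean share of their change in bond order that the two forming and breaking bonds have made, all at the transition state.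

What about the two bonds within each member? Which one is the longer? For the cyclopropyl ring, C1-N2 at the transition state of the cyclopropyl member, 1.77 Å, is longer than C1-N5, 1.67 Å. With the furan ring in place, C1-N2 at the transition state of the 3-furyl member, 1.77 Å, is longer than C1-N5, 1.70 Å. And how far has each bond come? Here, C1-N2 and C1-N5 are about equally far along at the transition state of the 3-furyl member.

How evenly do the bonds change in each case? The two saddle points show a synchronicity of 0.93 at the transition state of the cyclopropyl member and a synchronicity of 0.98 at the transition state of the 3-furyl member. Where on the path do they lie? In the calculation, the transition state is central in both members.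

Where does each step end? Look at the two sides of the drawing once more, with the acetyl group on N2: the reaction energy in electronic energy between the separate, relaxed molecules of the two sides at ωB97M-V/def2-TZVP//B3LYP-D3(BJ)/def2-SVP in the gas phase for the cyclopropyl member, -2.0 kcal/mol, is higher than that for the 3-furyl member, -4.0 kcal/mol.

Now set a second pair of barriers beside the first: the barrier in electronic energy above the reactant at its lowest located minimum at B3LYP-D3(BJ)/def2-SVP in the gas phase for the 3-furyl member, 25.1 kcal/mol, is lower than that for the cyclopropyl member, 29.9 kcal/mol.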